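Given only the structures, the forecaster reasoned that an alkyne should react less readily than an activated alkene.

What exactly is on the page? The reaction as drawn is `C/[N+:6]([CH2-:3])=[CH:7]/[C:1](C)=[O:8].c1cncc([C:2]#[CH:5])c1>>C[N:6]1[CH2:3][C:2](c2cccnc2)=[CH:5][C@H:7]1[C:1](C)=[O:8]`. The step drawn here, read from left to right, is a 1,3-dipolar cycloaddition of an azomethine ylide to an alkyne. Partner A is `[CH2-:3]/[N+:6](C)=[CH:7]\[C:1](C)=[O:8]`, which bears C1, C3, N6, C7 and O8, and partner B is `[CH:5]#[C:2]c1cccnc1`, which bears C2 and C5.

Which atoms take part? Partner A carries the acetyl group on C7 and a bare methylene end at C3, with N6 between them. Partner B has its pyridyl ring on C2, and C5 is the terminal alkyne carbon. Two bonds form: C7-C5 and C3-C2. The product holds a five-membered ring with one nitrogen in it.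

How should the two new bonds compare at the transition state? From these structures one would expect the methylene end C3 to be strongly nucleophilic and to lead. The forecaster therefore expected C3-C2 to be somewhat shorter there than C7-C5. It thought conjugation of the pyridyl ring with C5 and the acetyl group on C7 should keep the difference moderate.

How high should the barrier be? The forecaster reasoned that the pyridyl ring should activate the alkyne only mildly. The forecaster concluded that these two points should fix the height of the climb from the separated molecules.

And how should the transition state look? The forecaster expected it to lie early, with the alkyne still nearly linear and the forming bonds still long.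

What do the computed lengths say? The path runs in one stage. The optimised structure of the saddle point has C7-C5 measuring 2.33 Å at the transition state. The forecast of 2.45 Å for C7-C5 is 0.12 Å longer than the calculated value and counts as a hit. For the other new bond the same structure has C3-C2 measuring 2.38 Å. The forecast of 2.25 Å for C3-C2 is 0.13 Å shorter than the calculated value and counts as a hit. Set side by side, C7-C5 at the transition state, 2.33 Å, is shorter than C3-C2, 2.38 Å. In the finished ring the calculation has C7-C5 measuring 1.52 Å at the product end of the path and C3-C2 measuring 1.52 Å.

How far have the bonds come? Here, by bond order is meant the Wiberg bond order in the IAO basis, by charge the IAO charge, at B3LYP-D3(BJ)/def2-SVP. The saddle point carries C7-C5 with a bond order of 0.27 at the transition state and C3-C2 with a bond order of 0.24. Among the bonds already present, it shows C5-C2 with a bond order of 2.51, C3-N6 with a bond order of 1.41 and C1-O8 with a bond order of 1.71. C7-C5 stands at 27% of its change in bond order, and C3-C2 stands at 24% of its change in bond order. On average the two forming bonds stand at 25% of their change in bond order. The blind forecast that the transition state would be early holds: the transition state is early.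

What happens to the charges on the four reacting carbons? On partner A the path pairs C7 with a charge of -0.26 e at the reactant end of the path with C7 with a charge of -0.18 e at the transition state. The other end of that partner has C3 with a charge of -0.22 e at the reactant end of the path beside C3 with a charge of -0.20 e at the transition state. On partner B the terminal carbon shows C5 with a charge of -0.23 e at the reactant end of the path beside C5 with a charge of -0.22 e at the transition state. Its neighbour has C2 with a charge of -0.02 e at the reactant end of the path beside C2 with a charge of -0.07 e at the transition state.

What does it cost to reach that geometry? Energies are given in free energy (low modes after Grimme, 1 atm) at PBE0-D3(BJ)/def2-TZVP//B3LYP-D3(BJ)/def2-SVP in the gas phase, unless something else is named, and a barrier is counted from the separated molecules. The electronic distortion energy of partner A at B3LYP-D3(BJ)/def2-SVP in the gas phase, 9.5 kcal/mol, and that of partner B, 9.1 kcal/mol, are about the same. Against that stands an electronic interaction energy of -16.4 kcal/mol between the two distorted partners at the transition state at B3LYP-D3(BJ)/def2-SVP in the gas phase.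

Which pair of frontier orbitals lies closer? The calculation places the HOMO of partner A at -5.2 eV at B3LYP-D3(BJ)/def2-SVP and the LUMO of partner A at -1.3 eV at B3LYP-D3(BJ)/def2-SVP. Its counterpart shows the HOMO of partner B at -6.9 eV at B3LYP-D3(BJ)/def2-SVP and the LUMO of partner B at -1.5 eV at B3LYP-D3(BJ)/def2-SVP. Across the pair, the gap from the HOMO of partner B to the LUMO of partner A at B3LYP-D3(BJ)/def2-SVP, 5.6 eV, is larger than the gap from the HOMO of partner A to the LUMO of partner B at B3LYP-D3(BJ)/def2-SVP, 3.7 eV.

Where does the step end? The two sides stand apart by a reaction energy of -54.9 kcal/mol in free energy (low modes after Grimme, 1 atm) between the separate, relaxed molecules of the two sides at PBE0-D3(BJ)/def2-TZVP//B3LYP-D3(BJ)/def2-SVP in the gas phase.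

How high is the climb, then? The calculation arrives at a barrier in electronic energy above the separated molecules at B3LYP-D3(BJ)/def2-SVP in the gas phase that comes to 2.3 kcal/mol. Next stands a barrier in free energy (low modes after Grimme, 1 atm) above the separated molecules at PBE0-D3(BJ)/def2-TZVP//B3LYP-D3(BJ)/def2-SVP in the gas phase that comes to 17.2 kcal/mol. The blind forecast of 22.0 kcal/mol for the barrier in free energy (low modes after Grimme, 1 atm) above the separated molecules at PBE0-D3(BJ)/def2-TZVP//B3LYP-D3(BJ)/def2-SVP in the gas phase lies 4.8 kcal/mol over the calculated value.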